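`CO[C:7]1=[C:3](C(F)(F)F)[CH2:5][N:2]=[N:8][CH2:1]1`

A methoxy group sits on C7 and a trifluoromethyl group on C3 of the reactant `CO[C:7]1=[C:3](C(F)(F)F)[CH2:5][N:2]=[N:8][CH2:1]1`, and these two carbons share the one carbon-carbon double bond of its ring. Six atoms make up that ring, in the order C7, C3, C5, N2, N8, C1, with C1 bonded back to C7. C5 and C1 are methylene carbons without a substituent, each with two hydrogens, and N2 and N8 are joined by a nitrogen-nitrogen double bond and carry no further group. C5 stands between N2 and C3, so it lies next to the carbon with the trifluoromethyl group. C1 stands between N8 and C7, so it lies next to the carbon with the methoxy group. The two carbon-nitrogen bonds of the ring, C5-N2 and C1-N8, therefore have different neighbours at their carbon ends. The reaction as drawn is `CO[C:7]1=[C:3](C(F)(F)F)[CH2:5][N:2]=[N:8][CH2:1]1>>CO[C:7]([C:3](C(F)(F)F)=[CH2:5])=[CH2:1].[N:2]#[N:8]`. The step drawn here, read from left to right, is a retro-Diels-Alder loss of dinitrogen from a 3,6-dihydropyridazine to a diene. Reading the two sides against each other, two bonds break: C5-N2 breaks and C1-N8 breaks. C5-C3 rises to a double bond, and C7-C1 rises to a double bond. N8-N2 rises to a triple bond, and C3-C7 drops to a single bond. All six bonds of the drawn ring are on this list, and no bond between two new partners forms. The four carbons C5, C3, C7 and C1 stay linked as an open chain, the diene `[CH2:1]=[C:7](OC)[C:3](=[CH2:5])C(F)(F)F`, in which C5 and C1 are the two methylene ends and C3 and C7 the two inner carbons. The methoxy group stays on C7 and the trifluoromethyl group stays on C3, and neither group's bond to the chain changes. No hydrogen moves: C5 and C1 hold their two hydrogens on both sides of the arrow. N2 and N8 leave as dinitrogen, `[N:2]#[N:8]`, a molecule of its own. How far have C5-N2 and C1-N8 come at the saddle point of this step? Energies are electronic, at B3LYP-D3(BJ)/def2-SVP in the gas phase, counted from the minimum at the reactant end of the path; how far a bond has come means the share made of its change in Wiberg bond order between the path's two ends. The step has a barrier of 8.9 kcal/mol and a reaction energy of -35.4 kcal/mol. The saddle point in numbers: C5-N2 1.73 Å (bond order 0.65) and C1-N8 1.91 Å (bond order 0.55). There the two breaking bonds have come 37% of their way on the mean; in its class, 274 steps computed alike, the median is 38% and eight of ten lie between 35% and 41%: this step lies inside that span. Of these steps the half with a reaction energy of -31.5 kcal/mol or under has its saddle points at a median of 38%, the other half at 39%: within a point of each other: in this class the two halves do not part; this step is of the more downhill half. Three classes, computed alike and ordered by their median reaction energies, each with that median and, behind it, the median of how far the bonds have come at its saddle points: this step's own class, 274 steps: -31.5 kcal/mol, 38%; 251 steps of the kind a [2+2] cycloaddition of two ketenes to a 4-alkylidene beta-lactone (the diketene type): -30.8 kcal/mol, 33%; 58 steps of the kind a 1,5-electrocyclisation of a vinyldiazo compound to a 3H-pyrazole: -2.4 kcal/mol, 41%. On a next step of this step's class allow for 3 points to either side of the class's median: eight of ten or more of its steps lie within that. With the geometries unchanged, a better level, ωB97M-V/def2-TZVP, gives this step a reaction energy of -40.7 kcal/mol. At ωB97M-V/def2-TZVP the median reaction energy for this step's class would be about -36 kcal/mol in place of -31.5 kcal/mol. At ωB97M-V/def2-TZVP the median reaction energy for the 1,5-electrocyclisation of a vinyldiazo compound to a 3H-pyrazole would be about -9 kcal/mol in place of -2.4 kcal/mol.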